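Read this drawing with me, `C[CH2:1][CH2:4][N:9]1C[CH2:7]1>>C1[N+:9]([CH2-:4])=[CH:7]1.C[CH3:1]`, and start with the groups: nitrogen N9 carries a propyl chain, and C7 is a ring carbon bonded to N9. This step is classed by the bonds that change in it: a carbon-hydrogen bond forms, a carbon-carbon bond breaks, a carbon-hydrogen bond breaks and a carbon-nitrogen single bond becomes a double bond; the other members are steps that start from one molecule, taken from two public data sets and computed anew, that share this pattern. Of a structure only the changing bonds, and which of them have an atom in common, decide on membership; 10 non-hydrogen atoms is the largest member's size.

What does that chain hold? C4 is the methylene bound to N9, C1 is the methylene bound to C4, and a methyl group on C1 ends the chain. And the ring? The molecule is an aziridine: its ring has three atoms, N9, C7 and one unlabelled methylene carbon. C7 is a methylene too, with H7 as one of its two hydrogens, and it carries no group beyond them and its two ring neighbours.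

Where does H7 go, then? You can trace it from the labels: C7-H7 breaks and C1-H7 forms in the same step, so the hydrogen passes from the ring to the chain. What becomes of the chain? C1-C4 breaks, and the chain parts between its two methylene carbons. C1 departs with the methyl group and H7 as ethane, a molecule of its own. What is new in the other product? Its ring now has a double bond, drawn between N9 and C7, and C7 bears one hydrogen. N9 bears a formal positive charge, and C4, a methylene end on N9, bears a formal negative charge.

B3LYP-D3(BJ)/def2-SVP for energies, geometries and harmonic frequencies alike, an ideal gas at 298.15 K and 1 atm; in this class one molecule passes through the saddle point, and barriers count from the minimum at the reactant end of the path. A Gibbs free energy of activation adds to the electronic barrier the changes in zero-point energy, thermal enthalpy and, times minus the temperature, entropy. The electronic barrier of this step, 87.8 kcal/mol, becomes 79.9 kcal/mol in free energy: the correction amounts to -7.9 kcal/mol. -2.0 kcal/mol is the entropy term by itself: translation and nearly all rotation of the single molecule carry through to the saddle point unchanged. Over 69 counted steps of the class: a median correction of -6.3 kcal/mol, -7.3 kcal/mol to -4.1 kcal/mol for four in five; this step's correction lies under that range. Taking 6.3 kcal/mol off the electronic barrier of each of these steps gave the one in free energy to within 2.2 kcal/mol in at least four cases in five: the margin to keep. Tried on this step: 87.8 kcal/mol with 6.3 kcal/mol taken off comes to 81.5 kcal/mol; the calculation gives 79.9 kcal/mol: 1.6 kcal/mol off, inside the margin; the margin is the greater distance from the median to an end of the range, so a step past the end nearer the median may still fall inside it. With the geometries unchanged, a better level, ωB97M-V/def2-TZVP, gives this step an electronic barrier of 96.7 kcal/mol.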